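How high is the barrier in `Fc1ccccc1/[CH:2]=[S+:9]/[O-:8].CS[CH:1]=[CH2:7]>>CS[C@H:1]1[C@H:2](c2ccccc2F)[S:9][O:8][CH2:7]1`, and what does its transition state look like?

On seeing these structures, the forecaster thought that C2 would be the electrophilic end of the dipole and O8 its nucleophilic end. As drawn, from left to right, this step is a 1,3-dipolar cycloaddition of a sulfine (a thiocarbonyl oxide) to an alkene. Partner A is `[O-:8]/[S+:9]=[CH:2]/c1ccccc1F`, which bears C2, O8 and S9, and partner B is `[CH2:7]=[CH:1]SC`, which bears C1 and C7. Let us go through the drawing slowly. On the left of the arrow, C2 carries the fluorophenyl group and is double-bonded to S9, and S9 carries O8. S9 bears the formal plus charge and O8 the formal minus charge. In the other molecule, C1 carries the methylthio group and is double-bonded to C7. Two bonds form, C2-C1 and O8-C7, and the product holds a ring of five atoms: C1, C2, S9, O8 and C7. C2-S9 drops to a single bond, and C1-C7 drops to a single bond.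

Back to the forecast. The forecaster reasoned that C2-C1 would be the longer of the two new bonds at the transition state because C2 bears the fluorophenyl group and C1 the methylthio group. O8-C7 should be the shorter one, since it would join the nucleophilic oxygen to a carbon with no substituent. The forecaster concluded that one long bond and one partly formed bond would make the transition state central. For the height of the barrier, the forecaster judged this dipole moderately reactive, and it reasoned that the loss of entropy on bringing two molecules together would add to the cost in free energy.

Now to the calculation, beginning with the geometry. The path runs in one stage. The calculation locates a transition state with a single imaginary frequency of 488i cm-1. The carbon side shows a C2-C1 distance of 2.31 Å at the transition state. The forecast of 2.35 Å for C2-C1 came out 0.04 Å too long, which counts as a hit. The oxygen side shows an O8-C7 distance of 1.99 Å. The forecast of 2.05 Å for O8-C7 came out 0.06 Å too long, which counts as a hit. Next come a C2-C1 distance of 1.56 Å at the product end of the path and an O8-C7 distance of 1.42 Å.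

How far have the bonds come at the saddle point? The bond orders are of Wiberg's kind, in the IAO basis and the charges are IAO charges, at B3LYP-D3(BJ)/def2-SVP. The new bonds stand at a C2-C1 bond order of 0.34 at the transition state and an O8-C7 bond order of 0.42. Among the bonds present in the partners stand a C2-S9 bond order of 1.25, a C1-C7 bond order of 1.46 and an O8-S9 bond order of 1.09. In terms of progress, the two forming bonds have made 38% of their change in bond order on average. The blind forecast that the transition state would be central does not hold: the transition state is early.

Next, the frontier orbitals of the two partners. Here the gap from the HOMO of partner A to the LUMO of partner B at B3LYP-D3(BJ)/def2-SVP, 6.6 eV, is larger than the gap from the HOMO of partner B to the LUMO of partner A at B3LYP-D3(BJ)/def2-SVP, 3.1 eV. How much charge crosses between them? Partner A has taken up 0.14 e of charge at the transition state.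

That leaves the energies, which you asked about at the start. Turning to them, what follows is free energy (harmonic, 1 atm) at ωB97M-V/def2-TZVP on geometries from B3LYP-D3(BJ)/def2-SVP in the gas phase wherever nothing else is named, with each barrier counted from the separated molecules. Let us take the cost of reaching the transition-state shape, partner by partner. The 14.4 kcal/mol of electronic energy to distort partner A, the 9.0 kcal/mol of electronic energy to distort partner B and the electronic interaction energy of -12.5 kcal/mol between them add up to the barrier of 10.9 kcal/mol in electronic energy above the separated molecules at B3LYP-D3(BJ)/def2-SVP in the gas phase. Across the whole step the calculation has a reaction energy of -14.8 kcal/mol in free energy (harmonic, 1 atm) between the separate, relaxed molecules of the two sides at ωB97M-V/def2-TZVP//B3LYP-D3(BJ)/def2-SVP in the gas phase. Finally, the barrier itself, level by level. On the geometries optimised at B3LYP-D3(BJ)/def2-SVP, the saddle point's and those of the minima on both sides, the barrier in free energy (harmonic, 1 atm) above the separated molecules in the gas phase comes to 24.9 kcal/mol at B3LYP-D3(BJ)/def2-SVP, 35.6 kcal/mol at B3LYP/6-31G(d), 25.7 kcal/mol at B3LYP-D3(BJ)/6-31G(d), 34.3 kcal/mol at B3LYP-D3(BJ)/def2-TZVP and 36.9 kcal/mol at ωB97M-V/def2-TZVP. The blind forecast of 26.0 kcal/mol for the barrier in free energy (harmonic, 1 atm) above the separated molecules at ωB97M-V/def2-TZVP//B3LYP-D3(BJ)/def2-SVP in the gas phase came out 10.9 kcal/mol too low.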